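Let us start with what you can read off the drawing: `Cl[c:9]1nc[cH:7][n:8][n:2]1.COc1ccccc1C[C:4]#[CH:1]>>COc1ccccc1C[c:4]1[c:9](Cl)nc[cH:7][cH:1]1.[N:8]#[N:2]`. On the left, `Cl[c:9]1nc[cH:7][n:8][n:2]1` is a six-membered ring with three nitrogen atoms. C9 carries the chlorine and is bonded to N2, C7 carries a hydrogen and is bonded to N8, and N2 and N8 are bonded to each other. Its partner `COc1ccccc1C[C:4]#[CH:1]` has a triple bond between C4 and C1. C4 carries a methylene group, which links it to a benzene ring with a methoxy group, and C1 carries a hydrogen. On the right, `COc1ccccc1C[c:4]1[c:9](Cl)nc[cH:7][cH:1]1` is again a six-membered ring, now with one nitrogen atom, and `[N:8]#[N:2]` is dinitrogen. Compare the two sides and you can name the changes: C9-C4 and C7-C1 form, C9-N2 and N8-C7 break. C9 keeps its chlorine, C4 keeps its methylene group, and these two carbons end up bonded to each other.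

As drawn, from left to right, this step is a Diels-Alder reaction of a triazine or pyridazine with an alkyne in which dinitrogen leaves in the same kinetic step. From the saddle point the path followed at this level leads down to the aromatic ring and dinitrogen and passes the bicyclic adduct's geometry without stopping at a minimum.

Two conventions before we follow the path. First, here the level is B3LYP-D3(BJ)/def2-SVP in the gas phase, energies are told in electronic energy and a barrier is measured from the complex of the two partners, save where something else is named. Second, charges are IAO charges and bond orders are Wiberg bond orders in the IAO basis.

Where does the transition state lie? The transition state comes at 17% of the stretch of the path in which the bonds change. How high is the climb to it? The calculation gives a barrier of 26.0 kcal/mol at B3LYP-D3(BJ)/def2-SVP in the gas phase, in electronic energy, above the complex of the two partners. Right beside it stands a barrier of 28.5 kcal/mol at ωB97M-V/def2-TZVP//B3LYP-D3(BJ)/def2-SVP in the gas phase, in electronic energy, above the complex of the two partners.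

How far have the four bonds come there? The four forming and breaking bonds have made 20% of their change in bond order at the transition state, on average: by that measure (under 40% early, over 60% late) it is early; where it lies on the way, in per cent of the stretch, is another measure. Which is further along at that point, C7-C1 or C9-N2? At the transition state, C7-C1 is further along than C9-N2. And how do N8-C7 and C9-N2 compare there? N8-C7 and C9-N2 are about equally far along at the transition state.

Do the bonds change together or one after the other, as you walk the path? Along the path C9-C4 changes before C9-N2, and along the path C7-C1 changes before N8-C7. Along the path C9-N2 and N8-C7 change together. The path runs in two stages through a single transition state, with no minimum between them.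

Look next at C9 and C7, each of which holds one forming bond and one breaking bond: once 50% of the stretch of the path in which the bonds change lies behind, the electronic energy at B3LYP-D3(BJ)/def2-SVP in the gas phase has come to 14.6 kcal/mol below the complex of the two partners; C9-C4 measures 1.64 Å (bond order 0.92), C7-C1 measures 1.53 Å (0.99), C9-N2 measures 1.53 Å (0.89), N8-C7 measures 1.54 Å (0.90). Stay with C9-N2 and N8-C7, the two bonds that tie N2 and N8 to the ring: once 98% of that stretch lies behind, the energy has come to -64.1 kcal/mol; C9-C4 measures 1.43 Å (bond order 1.26), C7-C1 measures 1.41 Å (1.36), C9-N2 measures 2.27 Å (0.09), N8-C7 measures 2.28 Å (0.09).

The point at 98% of that stretch is not the path's end: its energy stands 35.5 kcal/mol above the minimum at the product end of the path. The step comes with a -99.6 kcal/mol reaction energy at B3LYP-D3(BJ)/def2-SVP in the gas phase, in electronic energy, between the minima at the two ends of the path.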